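What would you think on seeing these two molecules side by side? The forecaster thought at once of a four-membered ring closing between two double bonds. Before we go through that reasoning, let me fix the names: partner A is `C[C:7](C)=[C:9](C)N`, which bears C7 and C9, and partner B is `C[C:2](N)=[O:4]`, which bears C2 and O4. The whole step, with labels, is `C[C:9](N)=[C:7](C)C.C[C:2](N)=[O:4]>>C[C:2]1(N)[O:4][C:9](C)(N)[C:7]1(C)C`. Read it slowly. Two new bonds appear, C2-C7 and O4-C9, and the product `C[C:2]1(N)[O:4][C:9](C)(N)[C:7]1(C)C` is a ring made of three carbon atoms and one oxygen atom. Each partner carries an amino group on one of its reacting carbons: on C9 in one molecule and on C2 in the other. C7 carries two methyl groups.

Now the reasoning from the structures alone. The forecaster reasoned that the amino group on C9 would push electron density toward C7, so that C7 should be the attacking end of the alkene. It reasoned that C2 should be the carbon to receive that attack, and that O4 would then close onto C9. The forecaster expected the carbon-carbon contact to be the tighter one at the saddle point, and the carbon-oxygen contact was expected to be somewhat longer.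

How high should the climb be? The forecaster argued that an alkene with four substituents would make the approach to C2 costly. It thought that the amino group on C2 should damp the readiness of that carbon to accept an attack, and that this delocalisation would be given up once C2 turns tetrahedral. The forecaster judged that the small ring and the three neighbouring fully substituted carbons would make the product poor in energy. It concluded that the transition state should be late and that both new bonds should already be fairly short there.

That is the whole expectation. Let us turn to the optimised saddle point and take the geometry one bond at a time. The reacting atoms form a ring of four atoms there. Where does the carbon-carbon contact stand? The optimised structure has C2-C7 measuring 1.70 Å at the transition state, to be set against C2-C7 measuring 1.57 Å at the product end of the path. The blind forecast of 2.05 Å for C2-C7 at the transition state came out 0.35 Å too long.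

And the oxygen end? Here you find O4-C9 measuring 2.37 Å, while the finished ring shows O4-C9 measuring 1.47 Å at the product end of the path. On this second distance, the blind forecast of 2.25 Å for O4-C9 at the transition state came out 0.12 Å too short, which counts as a hit.

Lengths tell you where the atoms are; how far has the bonding itself come? A word on conventions is needed here: the charges are IAO charges and the bond orders are of Wiberg's kind, in the IAO basis, at B3LYP-D3(BJ)/def2-SVP. With that settled, C2-C7 has made 78% of its change in bond order at the transition state, and O4-C9 has made 12% of its change in bond order. For the pair as a whole, the two forming bonds have made 45% of their change in bond order on average. The two double bonds of the starting molecules can be followed as well: the saddle point shows a C9-C7 bond order of 1.04 and a C2-O4 bond order of 1.23. As to the place of the saddle point along the path, the blind forecast that the transition state would be late does not hold: the saddle point is central.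

What does it cost the two molecules to get there? You need the convention for energies now: energies are given in electronic energy at ωB97M-V/def2-TZVP//B3LYP-D3(BJ)/def2-SVP in the gas phase, unless something else is named, and a barrier is counted from the separated molecules. Bending the alkene takes 24.2 kcal/mol of electronic energy to distort partner A into its transition-state shape at B3LYP-D3(BJ)/def2-SVP in the gas phase. The carbonyl compound asks for 48.4 kcal/mol of electronic energy to distort partner B into its transition-state shape at B3LYP-D3(BJ)/def2-SVP in the gas phase. Against these two costs stands an electronic interaction energy of -33.6 kcal/mol between the two distorted partners at the transition state at B3LYP-D3(BJ)/def2-SVP in the gas phase.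

Last question: how high is the barrier itself? You have three functionals to look at, all on one geometry, and with the saddle point and the minima on both sides kept as optimised at B3LYP-D3(BJ)/def2-SVP, the barrier in electronic energy above the separated molecules in the gas phase comes to 39.1 kcal/mol at B3LYP-D3(BJ)/def2-SVP, 38.9 kcal/mol at M06-2X/def2-TZVP and 37.1 kcal/mol at ωB97M-V/def2-TZVP. The blind forecast of 36.0 kcal/mol for the barrier in electronic energy above the separated molecules at ωB97M-V/def2-TZVP//B3LYP-D3(BJ)/def2-SVP in the gas phase came out 1.1 kcal/mol too low, which counts as a hit.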